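When `[CH2-][N+]#CCC` adds to `C#CC(F)(F)F`, which carbon of the alkyne bonds to which carbon of the other molecule?

Let us begin with the structures, since both paths start from the same pair. In `CC[C:9]#[N+:6][CH2-:1]` the chain runs from the methylene end C1 through N6 to C9, and C9 carries the ethyl group. C1 bears a formal negative charge and N6 a formal positive one. In `FC(F)(F)[C:2]#[CH:3]` the triple bond joins C2, which carries the trifluoromethyl group, to C3, which carries a hydrogen. C1 and C9 are the two ends of the chain, and C2 and C3 are the two ends of the triple bond. That leaves two ways to pair them, and each way forms two new carbon-carbon bonds.

The names of the paths tell you where C2, the substituted alkyne carbon, lands: at C9, the substituted end of the chain, or at C1, the unsubstituted end. On the substituted carbon at substituted carbon path, C9-C2 forms and C1-C3 forms: `CC[C:9]#[N+:6][CH2-:1].FC(F)(F)[C:2]#[CH:3]>>CC[C:9]1=[N:6][CH2:1][CH:3]=[C:2]1C(F)(F)F`. On the substituted carbon at unsubstituted carbon path, the pairing is swapped, and C9-C3 forms and C1-C2 forms: `CC[C:9]#[N+:6][CH2-:1].FC(F)(F)[C:2]#[CH:3]>>CC[C:9]1=[N:6][CH2:1][C:2](C(F)(F)F)=[CH:3]1`.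

Sketch both products yourself and follow the labels round the ring. In `CC[C:9]1=[N:6][CH2:1][CH:3]=[C:2]1C(F)(F)F` the walk runs C1, N6, C9, C2, C3 and back to C1. In `CC[C:9]1=[N:6][CH2:1][C:2](C(F)(F)F)=[CH:3]1` it runs C1, N6, C9, C3, C2 and back to C1. Both rings have five members, with a double bond between C2 and C3 and another between N6 and C9. The trifluoromethyl group stands next to C9 in one product and next to C1 in the other.

Three questions are now open. How long are the new bonds at each transition state? How high is each barrier, counted from one common zero? And in what do the two transition states differ?

Two measures come up below, and here is what they mean: the bond orders are of Wiberg's kind, in the IAO basis and the charges are IAO charges, at B3LYP-D3(BJ)/def2-SVP.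

Take the lengths of the forming bonds, one pairing at a time. The optimised structure of one pairing has 2.45 Å for C9-C2 and 2.69 Å for C1-C3 at the transition state of the substituted carbon at substituted carbon path. The swapped pairing comes to 2.51 Å for C9-C3 and 2.58 Å for C1-C2 at the transition state of the substituted carbon at unsubstituted carbon path.

Now for the heights. Energies are given in electronic energy at ωB97M-V/def2-TZVP//B3LYP-D3(BJ)/def2-SVP in the gas phase, unless something else is named, and a barrier is counted from the separated molecules. With both transition states on one scale, going from the substituted carbon at substituted carbon path to the substituted carbon at unsubstituted carbon path raises the barrier in electronic energy above the separated molecules at ωB97M-V/def2-TZVP//B3LYP-D3(BJ)/def2-SVP in the gas phase by 1.1 kcal/mol, from -0.3 kcal/mol to 0.8 kcal/mol. On these energies, the substituted carbon at substituted carbon path is favoured over the substituted carbon at unsubstituted carbon path, of the paths computed.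

What about the two products? For the overall step, the reaction energy in electronic energy between the separate, relaxed molecules of the two sides at ωB97M-V/def2-TZVP//B3LYP-D3(BJ)/def2-SVP in the gas phase on the substituted carbon at substituted carbon path, -104.8 kcal/mol, and that on the substituted carbon at unsubstituted carbon path, -104.3 kcal/mol, are about the same.

That brings us to the third question, and we can take it in small pieces. Does either new bond run ahead of its partner? At the transition state of the substituted carbon at substituted carbon path, C1-C3 and C9-C2 are about equally far along, and at the transition state of the substituted carbon at unsubstituted carbon path, C9-C3 and C1-C2 are about equally far along. Where along the path do the two saddle points stand? In the calculation, the transition state is early in both paths.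

Charge is the next thing to ask about: what do C2 and C3 carry at each saddle point? One optimised structure carries C2 with a charge of -0.11 e at the transition state of the substituted carbon at substituted carbon path and C3 with a charge of -0.19 e. Across the fork, the structure carries C3 with a charge of -0.17 e at the transition state of the substituted carbon at unsubstituted carbon path and C2 with a charge of -0.14 e. For the two chain ends, the two paths are about the same in the charge on C9 and the charge on C1, all at the transition state.

A second reading of the barriers comes from the method behind the geometries: the barrier in electronic energy above the separated molecules at B3LYP-D3(BJ)/def2-SVP in the gas phase on the substituted carbon at substituted carbon path, -3.3 kcal/mol, is lower than that on the substituted carbon at unsubstituted carbon path, -1.9 kcal/mol.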